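The bonds to track in `COC(=O)[N-:5]/[N+:7](C)=[N:8]/C.C1C[CH:2]=[CH:6]O1>>COC(=O)[N:5]1[N:7](C)[N:8](C)[C@@H:6]2OCC[C@H:2]12` are N8-C6 and N5-C2, the two that form. N8-N7 drops to a single bond, and C6-C2 drops to a single bond. As drawn, from left to right, this step is a 1,3-dipolar cycloaddition of an azimine to an alkene.

Now the partners, label by label. The azimine is an open chain of three nitrogens: N5, N7 and N8. N5 is one end of the chain, with the formal negative charge, and it carries a methoxycarbonyl group. N7 is the middle nitrogen, with the formal positive charge and one methyl group. N8 is the other end, with one methyl group and a double bond to N7. Note to self: the two chain ends differ, one bearing the carbonyl group and the other a methyl group.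

The alkene is a five-membered ring of four carbons and one oxygen, with the double bond between C2 and C6. C6 is bonded to the ring oxygen and carries one hydrogen. C2 is bonded to a ring methylene and carries one hydrogen. As drawn, N8 pairs with C6, the carbon on the oxygen, and N5 pairs with C2, the carbon on the methylene.

The transition state is exo, and at the saddle point the reacting atoms form a ring of five atoms.

The product has a new saturated five-membered ring of three nitrogens and two carbons, fused to the oxygen ring along C6-C2, and it carries no formal charges. C6 now bears N8, the ring oxygen and its hydrogen; C2 bears N5, the methylene and its hydrogen. Both are stereocentres as drawn.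

On geometries from B3LYP-D3(BJ)/def2-SVP throughout: electronic energies in the gas phase, with barriers from the separated molecules. -0.6 kcal/mol: by so much this step's barrier moves from M06-2X/def2-TZVP, 11.2 kcal/mol, to ωB97M-V/def2-TZVP, 10.6 kcal/mol. That move has a median of -0.6 kcal/mol in its class (162 steps computed alike) and runs from -1.4 kcal/mol to +0.2 kcal/mol in eight of ten: this step lies inside that span. Add the class's median to a barrier at M06-2X/def2-TZVP: in eight of ten or more of these steps the sum lay within 0.8 kcal/mol of the barrier at ωB97M-V/def2-TZVP; on a next step of the class allow for as much. For this step the sum is 10.6 kcal/mol and the barrier at ωB97M-V/def2-TZVP 10.6 kcal/mol: 0.0 kcal/mol apart, within the allowance; taken as it is, the barrier at M06-2X/def2-TZVP misses that at ωB97M-V/def2-TZVP by 0.6 kcal/mol; this step is itself among the 162 steps counted.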